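`C[Si](C)(C)[N:2]=[N+:1]=[N-:8].C/[CH:3]=[CH:4]/C=O>>C[Si](C)(C)[N:2]1[N:1]=[N:8][C@H:4](C=O)[C@H:3]1C`

`C[N:2]=[N+:1]=[N-:8].C/[CH:3]=[CH:4]/C=O>>C[N:2]1[N:1]=[N:8][C@H:4](C=O)[C@H:3]1C`

The two reactions drawn here belong to one class: read from left to right, each is a 1,3-dipolar cycloaddition of an azide to an alkene.

Both reactions use the same alkene, crotonaldehyde: a four-carbon aldehyde whose double bond runs between C3 and C4, with a methyl group on C3 and the aldehyde group on C4. Both also use an azide, a chain of three nitrogens, N2, N1 and N8, with a substituent on N2 and N8 bare at the other end. The bond changes are the same in the two reactions. Two bonds form: N2-C3 and N8-C4. C3-C4 drops to a single bond. N2-N1 drops to a single bond. No bond is drawn as broken outright. The one thing changed is the group on N2: in the trimethylsilyl member it is a silicon atom bearing three methyl groups, attached through silicon; in the methyl member it is a plain methyl group. Either way the group sits directly on N2, an atom that gains a bond, and it stays there throughout. Each product is a five-membered ring of N2, N1, N8, C4 and C3, with N1 and N8 joined by a double bond, and with the methyl group on C3 and the aldehyde group on C4 still in place. The trimethylsilyl member's product carries the silyl group on ring nitrogen N2; the methyl member's carries a methyl group there.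

Each structure is the one optimised at B3LYP-D3(BJ)/def2-SVP, whatever the level of its energy; a gap is called only where it is larger than 1.0 kcal/mol; for either member a barrier is the height above the separated molecules; electronic energy and the gas phase apply to every barrier here.

The barriers at B3LYP/def2-SVP are 22.3 kcal/mol for the trimethylsilyl member and 17.7 kcal/mol for the methyl member; between the two lies a gap of 4.6 kcal/mol, the methyl member being the lower.

At B3LYP-D3(BJ)/def2-SVP the barrier is 12.7 kcal/mol for the trimethylsilyl member and 10.7 kcal/mol for the methyl member; the gap is 2.0 kcal/mol, and the lower barrier is the methyl member's.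

From B3LYP/def2-SVP to B3LYP-D3(BJ)/def2-SVP the trimethylsilyl member's barrier moves by -9.6 kcal/mol and the methyl member's by -7.0 kcal/mol; the gap, the methyl member's barrier less the trimethylsilyl member's, goes from -4.6 kcal/mol to -2.0 kcal/mol: a move of 2.6 kcal/mol.

For the 490 pairs counted in this class, which 505 reactions make up, the sizes of the moves have these medians: 7.5 kcal/mol for a barrier, 0.6 kcal/mol for a gap; for eight of ten gaps the move is 1.3 kcal/mol or less; the order that is called at B3LYP/def2-SVP, in 267 pairs, stands at B3LYP-D3(BJ)/def2-SVP in 218, is turned round in 1 and is too close to call in 48; this pair is one of those counted.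

Where a further pair of the class comes in, the gap at B3LYP/def2-SVP carries over to B3LYP-D3(BJ)/def2-SVP as it is, within 1.3 kcal/mol in eight cases of ten; a single barrier is another matter: its median move, 7.5 kcal/mol, is at least twice the gap's, 0.6 kcal/mol; how true either level is lies outside these numbers.

For this pair the gap's move is 2.6 kcal/mol: beyond the 1.3 kcal/mol that covers eight cases of ten; the methyl member has the lower barrier at B3LYP/def2-SVP and at B3LYP-D3(BJ)/def2-SVP alike: the order holds.

How often such an estimate holds was counted on some computed cases of the class; for further cases it may hold less often.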